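`CCC[C:7]1=[C:5](OC)[CH2:8][C:4](=O)[O:2][CH2:1]1>>CCC[C:7]([C:5](OC)=[CH2:8])=[CH2:1].O=[C:4]=[O:2]`

`CCC(=O)[C:7]1=[C:5](OC)[CH2:8][C:4](=O)[O:2][CH2:1]1>>CCC(=O)[C:7]([C:5](OC)=[CH2:8])=[CH2:1].O=[C:4]=[O:2]`

Each of the two reactions drawn here, read from left to right, is a retro-hetero-Diels-Alder loss of carbon dioxide from a 3,6-dihydro-2-pyranone to a diene.

The single change between the two structures is the group on C7: a propyl chain in the propyl member, a propanoyl group in the propanoyl member, bonded to C7 through its carbonyl carbon. Everything else is shared. Each reactant is a six-membered cyclic ester with one ring double bond. Going round the ring: the methylene C1 is joined to the ring oxygen O2, O2 to the carbonyl carbon C4, C4 to the methylene C8, C8 to C5, C5 by the double bond to C7, and C7 back to C1. C5 carries a methoxy group. In both members C8-C4 breaks and C1-O2 breaks. No bond forms between atoms that were apart. C8-C5 rises to a double bond, C7-C1 rises to a double bond, and C5-C7 drops to a single bond. O2-C4 rises to a double bond. The varied group stands on C7, which keeps the same three neighbours, and it sits next to C1, the carbon that parts from O2. The products are carbon dioxide, from C4 and its two oxygens, and a diene with methylene ends C1 and C8, bearing the varied group on C7 and the methoxy group on C5.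

The level B3LYP-D3(BJ)/def2-SVP and the gas phase hold for every barrier here; gaps of 1.0 kcal/mol or less are left uncalled; either member's barrier starts from the reactant at its lowest located minimum; no structure is optimised anew for the other kind of energy: geometries and harmonic frequencies are those of B3LYP-D3(BJ)/def2-SVP; for the free energies every molecule counts as an ideal gas at 1 atm and 298.15 K.

The barriers in electronic energy are 29.4 kcal/mol for the propyl member and 34.1 kcal/mol for the propanoyl member, a gap of 4.7 kcal/mol with the propyl member as the lower.

In free energy the calculation gives 28.7 kcal/mol for the propyl member and 31.9 kcal/mol for the propanoyl member, a gap of 3.2 kcal/mol with the propyl member as the lower.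

The propyl member's barrier moves by -0.7 kcal/mol from electronic energy to free energy, the propanoyl member's by -2.2 kcal/mol; the gap between the two, counted as the propanoyl member's barrier less the propyl member's, changes from +4.7 kcal/mol to +3.2 kcal/mol, by 1.5 kcal/mol.

Across 387 counted pairs of 306 reactions in this class, the median size of a barrier's move is 2.1 kcal/mol, that of a gap's move 0.5 kcal/mol; 1.1 kcal/mol or less holds for eight of ten gaps; of the 267 pairs whose gap is called in electronic energy, the order is kept in free energy by 242, turned round by 1 and too close to call for 24; this pair is among those counted.

As for a further pair of this class, the estimate of the gap in free energy is the gap in electronic energy, to within 1.1 kcal/mol in eight cases of ten; against a gap's 0.5 kcal/mol, a barrier's own median move is 2.1 kcal/mol: twice as much or more; what is counted is how the change of the kind of energy carries through a pair, not the error of the harmonic treatment.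

Worked on this pair: a move of 1.5 kcal/mol, beyond the 1.1 kcal/mol that eight of ten keep; the order of the two holds, with the propyl member the lower in electronic energy as in free energy.

How often such an estimate holds was counted on some computed cases of the class; for further cases it may hold less often.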